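How far apart do two kinds of calculation put the barrier of this step, and what can I carry over to a next step like it?

Start from the structures as drawn, `CCn1c[n:6][cH:9]c1>>CCn1c[c-:9][nH:6][cH+]1`: C9 bears H9, and its ring neighbour N6 bears no hydrogen. A hydrogen-nitrogen bond forms and a carbon-hydrogen bond breaks: this step and the other members of its class, steps that start from one molecule, taken from two public data sets and computed anew, share this pattern of bonds. Membership goes by the changing bonds and by which of them share an atom, not by what else the molecule bears; the largest member has 9 non-hydrogen atoms.

The reactant is an imidazole, a five-membered ring with two nitrogens, and an ethyl group sits on the ring nitrogen that carries no label. That nitrogen and N6 are both bonded to one ring carbon, which bears a hydrogen. The other neighbour of C9 is a ring carbon with a hydrogen of its own, and this carbon joins C9 to the ethyl-bearing nitrogen. Counted round the ring, the ethyl-bearing nitrogen lies two bonds from C9 and two bonds from N6. The reactant is drawn with no formal charges. In the product the N6-H9 bond is new and the C9-H9 bond is lost. N6 now bears the former H9, while C9 bears no hydrogen and a formal negative charge. The ring carbon between the two nitrogens bears a formal positive charge.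

Geometries from B3LYP-D3(BJ)/def2-SVP; on them electronic energies in the gas phase, barriers from the minimum at the reactant end of the path. This step's barrier reads 86.8 kcal/mol at M06-2X/def2-TZVP and 86.4 kcal/mol at ωB97M-V/def2-TZVP, a move by -0.4 kcal/mol. In its class, 223 steps computed alike, the same change comes to -1.2 kcal/mol in the median and to between -2.5 kcal/mol and 0.0 kcal/mol in eight of ten: this step lies inside that span. Here the allowance outweighs the class's median move, -1.2 kcal/mol; what carries over to a next step computed alike is the barrier at M06-2X/def2-TZVP plus the class's median, with an allowance of 1.3 kcal/mol, as an estimate of the barrier at ωB97M-V/def2-TZVP: of the steps counted, eight of ten or more bear that out. If nothing is added, this step's barrier at M06-2X/def2-TZVP is 0.4 kcal/mol off the one at ωB97M-V/def2-TZVP; adding the median gives 85.6 kcal/mol and leaves 0.8 kcal/mol: within the allowance; on this step the median added makes the miss larger, not smaller. This step is one of the 223 steps counted.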